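Start with the two molecules as drawn. In `C[C:3](=[O:1])[CH:2]=[C:7]=[O:5]` the ketene carbon C7 carries its own oxygen O5 and is joined through C2 to the acetyl carbon C3, which bears a methyl group and the carbonyl oxygen O1. In `CS(=O)(=O)/[N:10]=[CH:9]/C` the imine nitrogen N10 carries a methylsulfonyl group and the imine carbon C9 carries a methyl group. The product `CS(=O)(=O)[N:10]1[C:7](=[O:5])[CH:2]=[C:3](C)[O:1][C@@H:9]1C` is a six-membered ring. To get there, O1-C9 forms and C7-N10 forms. Alongside this, C3-C2 rises to a double bond, and C3-O1, C2-C7 and C9-N10 drop to single bonds.

How high is the climb, and what comes back on ring closure? The forecaster reasoned that the ketene carbon was strongly electrophilic and that the imine nitrogen would be the nucleophilic end of its partner. It reasoned that the sulfonyl group would make the imine carbon electrophilic, so that the acetyl oxygen could reach it in the same event. The forecaster thought the four-atom unit was already laid out for ring closure, so the barrier should stay below that of an ordinary all-carbon cycloaddition. For the reaction energy, the forecaster argued that consuming a ketene and making two new single bonds in an unstrained ring should release a lot of energy, and it expected the lost conjugation to offset part of that.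

Now the energies need a convention: the level is ωB97M-V/def2-TZVP//B3LYP-D3(BJ)/def2-SVP in the gas phase and the energies are given in electronic energy, unless something else is named; a barrier is counted from the separated molecules. For this saddle point the calculation gives a barrier in electronic energy above the separated molecules at ωB97M-V/def2-TZVP//B3LYP-D3(BJ)/def2-SVP in the gas phase that comes to 3.7 kcal/mol. On the height of the climb, the blind forecast of 12.0 kcal/mol for the barrier in electronic energy above the separated molecules at ωB97M-V/def2-TZVP//B3LYP-D3(BJ)/def2-SVP in the gas phase was 8.3 kcal/mol too high. Ring closure comes with a reaction energy of -33.9 kcal/mol in electronic energy between the separate, relaxed molecules of the two sides at ωB97M-V/def2-TZVP//B3LYP-D3(BJ)/def2-SVP in the gas phase. The blind forecast of -32.0 kcal/mol for the reaction energy in electronic energy between the separate, relaxed molecules of the two sides at ωB97M-V/def2-TZVP//B3LYP-D3(BJ)/def2-SVP in the gas phase was 1.9 kcal/mol too high, which counts as a hit.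

That barrier is one of several numbers for the same saddle point. Across the levels, with the saddle point and the minima on both sides kept as optimised at B3LYP-D3(BJ)/def2-SVP, the barrier in electronic energy above the separated molecules in the gas phase comes to -4.9 kcal/mol at B3LYP-D3(BJ)/def2-SVP, 1.4 kcal/mol at M06-2X/6-31G(d), 4.9 kcal/mol at M06-2X/def2-TZVP and 3.7 kcal/mol at ωB97M-V/def2-TZVP. Against the geometry's own level, going from B3LYP-D3(BJ)/def2-SVP to M06-2X/6-31G(d)//B3LYP-D3(BJ)/def2-SVP, in electronic energy in the gas phase, raises the barrier, counted from the separated molecules, by 6.3 kcal/mol. With the other basis set, going from B3LYP-D3(BJ)/def2-SVP to M06-2X/def2-TZVP//B3LYP-D3(BJ)/def2-SVP, in electronic energy in the gas phase, raises the barrier, counted from the separated molecules, by 9.8 kcal/mol.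

The medium comes last. For toluene, going from the gas phase to a conductor-like polarizable continuum model of toluene at B3LYP-D3(BJ)/def2-SVP, in electronic energy, raises the barrier, counted from the separated molecules, by 2.5 kcal/mol, and going from the gas phase to the SMD (solvation model based on density) continuum model of toluene at B3LYP-D3(BJ)/def2-SVP, in electronic energy, raises the barrier, counted from the separated molecules, by 2.4 kcal/mol. For acetonitrile, going from the gas phase to a conductor-like polarizable continuum model of acetonitrile at B3LYP-D3(BJ)/def2-SVP, in electronic energy, raises the barrier, counted from the separated molecules, by 4.7 kcal/mol, and going from the gas phase to the SMD (solvation model based on density) continuum model of acetonitrile at B3LYP-D3(BJ)/def2-SVP, in electronic energy, raises the barrier, counted from the separated molecules, by 4.0 kcal/mol.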